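Reading `C[C:4](=[CH2:5])[O:9][CH2:7]/[CH:3]=[CH:2]/c1ccccn1` atom by atom. C4 carries a methyl group, the ether oxygen O9 and a double bond to C5, a terminal methylene. On the other side of O9 sits C7, a methylene joined by a single bond to C3. C3 and C2 share a double bond, drawn trans, and each of them bears one hydrogen. C2 also carries a pyridine ring, attached through the ring carbon next to the ring nitrogen. Worth writing down as a plain list: the reacting atoms make an open chain of six, C5, C4, O9, C7, C3, C2. Apart from hydrogens, that chain has two groups on it: the methyl on C4 and the pyridine ring on C2.

What happens in this step: the two ends of the chain join, as the new bond C5-C2 forms, and O9-C7 breaks. Around the chain the rest of the bonding shifts: C4-O9 rises to a double bond, C7-C3 rises to a double bond, C5-C4 drops to a single bond, and C3-C2 drops to a single bond. The pyridine ring's own bonds stay as drawn.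

The product is `[CH2:7]=[CH:3][C@H:2]([CH2:5][C:4](C)=[O:9])c1ccccn1`, and the same six atoms now run in a new order: O9, C4, C5, C2, C3, C7. C4 is a ketone carbon and keeps its methyl group, with O9 as the carbonyl oxygen. C5 is a methylene linking that carbonyl to C2. C2 is now a saturated carbon holding one hydrogen, the pyridine ring, C5 and C3, four different substituents, and the structure is drawn as one enantiomer. C3 and C7 make up a terminal vinyl group on C2, with C7, once the ether carbon, as its methylene end.

For this reaction's class there is a card, counted over 42 reactions that we computed ourselves; as drawn, each is a Claisen-type [3,3]-sigmatropic rearrangement of an allyl vinyl or allyl aryl ether, sulfide or amine, and each has a path that joins its two ends; all of them are computed here along the path that passes through a boat-shaped saddle point, start from a 2,6-disubstituted allyl vinyl ether, and vary in the (E) group on the end carbon of the allyl part, with a methyl group on the oxygen-bearing vinyl carbon. A barrier counts from the minimum at the reactant end of the path; all energies are electronic, at ωB97M-V/def2-TZVP//B3LYP-D3(BJ)/def2-SVP in the gas phase. The card's median barrier is 34.9 kcal/mol, and eight of ten of its barriers lie between 33.7 kcal/mol and 35.5 kcal/mol. How far such an estimate carries, the members show: left out in turn and given the median of the others, they are missed by 0.5 kcal/mol on the mean; for 98% of them the estimate lies within two kcal/mol. For this reaction the estimate, the median of the other members, is 35.0 kcal/mol. The barrier from the calculation itself is 34.8 kcal/mol. This barrier lies inside the span in which eight of ten of the card's barriers lie. The estimate missed by 0.2 kcal/mol, too high; that is smaller than the card's mean error of 0.5 kcal/mol. At the saddle point, C5-C2 measures 2.38 Å to 2.45 Å in eight of ten of the card's reactions, 2.42 Å by the card's estimate and 2.45 Å in the calculation; O9-C7 measures 1.93 Å to 2.02 Å in eight of ten of the card's reactions, 1.97 Å by the card's estimate and 2.00 Å in the calculation. By how far its bonds have changed, this is a central transition state.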